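`[CH:8]#[N+:4][O-:2].C/[N:1]=[CH:3]/CC(F)(F)F`

Notes to self. Start with what sits on the reacting atoms. On one side, C8 carries a single hydrogen and is joined by a triple bond to N4; N4 holds the formal plus charge, and O2, bonded to N4, holds the formal minus charge. On the other side, N1 carries a methyl group and is joined by a double bond to C3, and C3 carries a hydrogen and a methylene group, which in turn bears the trifluoromethyl group. Drawn out, the step is `[CH:8]#[N+:4][O-:2].C/[N:1]=[CH:3]/CC(F)(F)F>>C[N:1]1[CH:8]=[N:4][O:2][C@@H:3]1CC(F)(F)F`. The step drawn here, read from left to right, is a 1,3-dipolar cycloaddition of a nitrile oxide to an imine.

Reading the two sides against each other: C8-N1 forms and O2-C3 forms, two new bonds. N1-C3 drops to a single bond, and C8-N4 drops to a double bond. The product is a ring of five atoms, with the methyl group on one ring nitrogen and the side chain with the trifluoromethyl group on the ring carbon next to oxygen.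

Open for now: where the transition state lies, how high it stands, and in what order the new bonds change. Conventions before any numbers: the level is B3LYP-D3(BJ)/def2-SVP in the gas phase and the energies are given in electronic energy, unless something else is named; a barrier is counted from the complex of the two partners. The bond orders are of Wiberg's kind, in the IAO basis and the charges are IAO charges.

Where on the path does the transition state lie? The transition state lies at 22% of the stretch of the path in which the bonds change. Worth keeping beside it: judged by how far the bond changes have come at the transition state, 23% on average (under 40% early, over 60% late), the transition state is early; the per cent of the stretch says where it lies on the way, which is another measure.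

How high is that point? The calculation gives a barrier in electronic energy above the complex of the two partners at B3LYP-D3(BJ)/def2-SVP in the gas phase that comes to 14.7 kcal/mol. Next to that stands the computed a barrier in electronic energy above the complex of the two partners at ωB97M-V/def2-TZVP//B3LYP-D3(BJ)/def2-SVP in the gas phase that comes to 17.3 kcal/mol.

Now the two new bonds, C8-N1 and O2-C3. Do they change together or one after the other? Along the path C8-N1 changes before O2-C3. In numbers on the stretch, C8-N1 is half changed at 31% of the stretch of the path in which the bonds change, and O2-C3 is half changed at 68% of that stretch. For the shape of the whole path: the path runs in two stages through a single transition state, with no minimum between them.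

Back to the distances between C8 and N1 and between O2 and C3. 49% into the stretch of the path in which the bonds change, the electronic energy at B3LYP-D3(BJ)/def2-SVP in the gas phase stands at 3.2 kcal/mol below the complex of the two partners; C8-N1 is 1.49 Å long (bond order 0.94), O2-C3 is 2.35 Å long (0.34).

The same pairs of atoms once more, with the eye on O2 and C3. 99% into that stretch the energy stands at -27.5 kcal/mol; C8-N1 is 1.41 Å long (bond order 1.06), O2-C3 is 1.46 Å long (0.91).

At 99% of that stretch the path is not yet at its end: the energy there lies 7.6 kcal/mol above the minimum at the product end of the path. The calculation finds a reaction energy in electronic energy between the minima at the two ends of the path at B3LYP-D3(BJ)/def2-SVP in the gas phase that comes to -35.1 kcal/mol.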